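`O=c1o[cH:8][cH:6][cH:1][c:9]1F.COB(OC)[C:2]#[CH:7]>>COB(OC)[C:2]1=[CH:7][C@@H:8]2OC(=O)[C@@:9]1(F)[CH:1]=[CH:6]2`

`O=c1o[cH:8][cH:6][cH:1][c:9]1F.CC(C)(C)[C:2]#[CH:7]>>CC(C)(C)[C:2]1=[CH:7][C@@H:8]2OC(=O)[C@@:9]1(F)[CH:1]=[CH:6]2`

Taken from left to right as drawn, each of the two reactions is a Diels-Alder reaction of a 2-pyrone with an alkyne.

The dimethoxyboryl member and the tert-butyl member share one left-hand partner, the fluorinated pyrone `O=c1o[cH:8][cH:6][cH:1][c:9]1F`: a six-membered ring of the carbonyl carbon, the ring oxygen and the carbons C8, C6, C1 and C9, with C8 bonded to the ring oxygen and C9, which carries the fluorine, bonded to the carbonyl carbon. The second molecule on the left-hand side of each is a terminal alkyne, with hydrogen on C7 and the varied group on C2. On the right-hand side of each stands one molecule, a bicyclic lactone with C8 and C9 as bridgeheads, joined by three two-atom bridges: C7 and C2, C6 and C1, and the ring oxygen with the carbonyl carbon. Two bonds form, C9-C2 and C8-C7, and none breaks. C1-C6 rises to a double bond; C9-C1 and C6-C8 each drop to a single bond. C2-C7, a triple bond on the left-hand side, is a double bond on the right-hand side. The changed group is dimethoxyboryl, a boron bearing two methoxy groups, in one member and tert-butyl, a carbon bearing three methyl groups, in the other. On the left-hand side it sits on C2, an atom whose bonds change; on the right-hand side it sits on C2 again, next to C9 and C7.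

Both reaction energies are defined alike: the difference between the separate, relaxed molecules of the two sides, with the left-hand side subtracted; only the level changes; the reaction energies stay electronic and in the gas phase; lower means further towards the negative; at 1.0 kcal/mol or less apart, two reaction energies are too close to call; the same structures, those optimised at B3LYP-D3(BJ)/def2-SVP, are used at both levels.

At B3LYP-D3(BJ)/def2-SVP the dimethoxyboryl member shows a reaction energy of -35.7 kcal/mol, the tert-butyl member one of -39.2 kcal/mol; the two differ by 3.5 kcal/mol, with the tert-butyl member the lower.

The dimethoxyboryl member has a reaction energy of -27.4 kcal/mol at B3LYP-D3(BJ)/def2-TZVP, the tert-butyl member one of -30.4 kcal/mol, so that the tert-butyl member lies 3.0 kcal/mol lower.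

Run the tert-butyl member's reaction forwards and the dimethoxyboryl member's backwards, on paper: the energy of that exchange is the tert-butyl member's reaction energy less the dimethoxyboryl member's.

The dimethoxyboryl member's reaction energy shifts by +8.3 kcal/mol between B3LYP-D3(BJ)/def2-SVP and B3LYP-D3(BJ)/def2-TZVP; the tert-butyl member's shifts by +8.8 kcal/mol; that takes the difference from -3.5 kcal/mol to -3.0 kcal/mol: a change of 0.5 kcal/mol.

For this class the count runs over 550 pairs, which draw on 320 reactions: 0.6 kcal/mol is the median size of a difference's change, 7.0 kcal/mol that of a reaction energy's shift; in eight pairs out of ten the change is 1.0 kcal/mol or less; of 430 pairs with a lower member at B3LYP-D3(BJ)/def2-SVP, that member is still the lower at B3LYP-D3(BJ)/def2-TZVP in 391, the other one in none, and the call is too close in 39; this pair is one of the pairs counted for the class.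

For one more pair from the class, carry the difference at B3LYP-D3(BJ)/def2-SVP over unchanged; eight times out of ten the difference at B3LYP-D3(BJ)/def2-TZVP lies within 1.0 kcal/mol of that; of the 430 ranked pairs the ranking survives in 391; a difference changes by 0.6 kcal/mol in the median, a reaction energy on its own shifts by 7.0 kcal/mol: at least twice as much; whether either level is right in itself, these counts do not say.

In this pair the difference changes by 0.5 kcal/mol, within the rule's 1.0 kcal/mol; at B3LYP-D3(BJ)/def2-SVP as at B3LYP-D3(BJ)/def2-TZVP, the lower reaction energy belongs to the tert-butyl member.

How often such an estimate holds was counted on some computed cases of the class; for further cases it may hold less often.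

B3LYP-D3(BJ)/def2-TZVP puts the reaction energies too high: on the same geometries ωB97M-V/def2-TZVP gives -36.8 kcal/mol for the dimethoxyboryl member and -40.3 kcal/mol for the tert-butyl member.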